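A: On seeing `C=[C:7]1C[N:5](C)[C:6](=O)[O:3]1>>C=[C:7]1C[N:5]1C.O=[C:6]=[O:3]`, the forecaster thought of a fragmentation of one molecule into two.

B: What can be read off the drawing itself?

A: The reactant is a five-membered ring of C7, a methylene carbon, N5, C6 and O3. C7 carries an exocyclic methylene, N5 carries a methyl group, and C6 carries a carbonyl oxygen. C7-O3 breaks, N5-C6 breaks, and N5-C7 forms, closing a three-membered ring. C6-O3 gains double-bond character in the departing carbon dioxide.

B: What did the forecast make of the nitrogen?

A: The forecaster reasoned that the nitrogen lone pair was delocalized into the carbonyl and that N5 would be a weak nucleophile toward C7.

B: And the carbon it has to reach?

A: The forecaster argued that closure onto this doubly bonded carbon would cost the conjugation of the exocyclic methylene. The incoming three-membered ring should add a cost of its own.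

B: Would the departing molecule pay for that?

A: The forecaster judged that the stable linear molecule would help the driving force, but that the new ring would still leave the step strongly uphill. The forecaster reasoned that an uphill, concerted step with no catalyst should pay for all this in its barrier.

B: What shape was pictured for the saddle point?

A: The forecaster concluded that an uphill step should have a late transition state. N5-C6 should be well stretched, with the carbon dioxide fragment already approaching linearity. The forecaster reasoned that the new ring would pay off only once nearly closed, and that N5-C7 should be well advanced. It guessed one common length for N5-C7 and N5-C6.

B: Now the calculation. What about the energies?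

A: Energies are given in electronic energy at ωB97M-V/def2-TZVP//B3LYP-D3(BJ)/def2-SVP in the gas phase, unless something else is named, and a barrier is counted from the minimum at the reactant end of the path. The calculation gives a reaction energy of 30.4 kcal/mol in electronic energy between the minima at the two ends of the path at ωB97M-V/def2-TZVP//B3LYP-D3(BJ)/def2-SVP in the gas phase.

B: And the climb?

A: This fragmentation carries a barrier of 80.6 kcal/mol in electronic energy above the minimum at the reactant end of the path at ωB97M-V/def2-TZVP//B3LYP-D3(BJ)/def2-SVP in the gas phase. The blind forecast of 62.0 kcal/mol for the barrier in electronic energy above the minimum at the reactant end of the path at ωB97M-V/def2-TZVP//B3LYP-D3(BJ)/def2-SVP in the gas phase lies 18.6 kcal/mol under the calculated value.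

B: Take the new bond.

A: The finished ring has an N5-C7 distance of 1.38 Å at the product end of the path. On the way there, the optimised geometry has an N5-C7 distance of 1.77 Å at the transition state. The forecast of 1.95 Å for N5-C7 is 0.18 Å longer than the calculated value.

B: The bond to the carbonyl carbon?

A: Here the computed path has an N5-C6 distance of 1.37 Å at the reactant end of the path, then an N5-C6 distance of 1.50 Å at the transition state. The forecast of 1.95 Å for N5-C6 is 0.45 Å longer than the calculated value.

B: And the third one, on the oxygen side?

A: The geometry runs from a C7-O3 distance of 1.37 Å at the reactant end of the path to a C7-O3 distance of 2.01 Å at the transition state.

B: Bond orders next.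

A: Bond orders are Wiberg bond orders in the IAO basis and charges are IAO charges, at B3LYP-D3(BJ)/def2-SVP. The optimised structure carries a bond order of 0.53 for N5-C7 at the transition state, a bond order of 0.31 for C7-O3 and a bond order of 0.82 for N5-C6. The departing fragment has a bond order of 1.34 for C6-O3. For the charge on the oxygen, the calculation has -0.31 e on O3 at the reactant end of the path and -0.50 e on O3 at the transition state.

B: What moves in the motion across the top?

A: The calculation finds a single imaginary frequency of 650i cm-1. N5-C7 makes up 51% of the stretching of the three forming and breaking bonds in the imaginary mode, C7-O3 makes up 40% of the stretching of the three forming and breaking bonds in the imaginary mode, and N5-C6 makes up 9% of the stretching of the three forming and breaking bonds in the imaginary mode.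

B: How far has each bond come?

A: N5-C7 has made 50% of its change in bond order at the transition state, C7-O3 has made 69% of its change in bond order, and N5-C6 has made 30% of its change in bond order. Along the path N5-C6 lags behind C7-O3, and along the path the bonds change in one stage. The three forming and breaking bonds have made 50% of their change in bond order on average at the transition state, with a synchronicity of 0.80 at the transition state. The blind forecast that the transition state would be late does not hold: the transition state is central.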